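`c1ccc([C:7]#[N+:1][CH2-:8])cc1.Fc1c(F)c(F)c([C:4]#[CH:6])c(F)c1F>>Fc1c(F)c(F)c([C:4]2=[CH:6][C:7](c3ccccc3)=[N:1][CH2:8]2)c(F)c1F`

`[CH:7]#[N+:1][CH2-:8].Fc1c(F)c(F)c([C:4]#[CH:6])c(F)c1F>>Fc1c(F)c(F)c([C:4]2=[CH:6][CH:7]=[N:1][CH2:8]2)c(F)c1F`

The pair shown is made of two reactions of a single class: from left to right as drawn, a 1,3-dipolar cycloaddition of a nitrile ylide to an alkyne each time.

One group on one atom is all that changes between the two reactions: the phenyl member has a phenyl group on C7, and the hydrogen member has a hydrogen atom there. The left-hand side of each reaction holds two molecules. One is the nitrile ylide, a chain of three atoms, C7, N1 and C8, with a triple bond at the C7 end, a formal positive charge on N1 and a formal negative charge on the methylene end, C8. The other is the alkyne, with a pentafluorophenyl group on C4 and a hydrogen atom on C6. The right-hand side of each reaction is a single molecule with no formal charges, built around a five-membered ring of one nitrogen and four carbons. Two bonds form in both members: C7-C6 and C8-C4. The C6-C4 bond is triple on the left-hand side and double on the right-hand side. Of the triple bond at the C7 end of the ylide, a double bond remains. No pair of atoms loses its bond altogether. The phenyl group of the phenyl member stands directly on C7 on both sides, and C7 is one of the atoms that takes on a new bond. On the right-hand side C7 is a ring atom bonded to C6 and N1, and the phenyl group is its substituent; the hydrogen member has its hydrogen atom in that position.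

Two reaction energies within 1.0 kcal/mol of each other are too close to call; otherwise the more negative one is named as the lower; right-hand side less left-hand side, taken between the separate, relaxed molecules of the two sides: that is either member's reaction energy; neither the level nor the medium changes: each number is a reaction energy at B3LYP-D3(BJ)/def2-SVP in the gas phase; neither kind of energy has structures of its own: structures and harmonic frequencies are those of B3LYP-D3(BJ)/def2-SVP; free energy is meant at 298.15 K, with each molecule as an ideal gas at 1 atm; two molecules end as one in both reactions: translation and rotation are given up for vibration, a loss of entropy that the free energy counts and the electronic energy does not. In electronic energy the phenyl member shows a reaction energy of -96.6 kcal/mol, the hydrogen member one of -95.5 kcal/mol; the two differ by 1.1 kcal/mol, with the phenyl member the lower. The phenyl member has a reaction energy of -77.5 kcal/mol in free energy, the hydrogen member one of -76.7 kcal/mol; with a difference of 0.8 kcal/mol no lower member is named. Subtracting the phenyl member's reaction energy from the hydrogen member's gives the energy of a formal exchange: the hydrogen member's reaction forwards, the phenyl member's backwards. On going from electronic energy to free energy the reaction energy of the phenyl member shifts by +19.1 kcal/mol, the one of the hydrogen member by +18.8 kcal/mol; the difference between the two changes by 0.3 kcal/mol, from +1.1 kcal/mol to +0.8 kcal/mol. In this class, where 175 pairs of 187 reactions are counted, the median shift of a reaction energy is 19.3 kcal/mol in size, the median change of a difference 0.4 kcal/mol; eight in ten differences change by 0.8 kcal/mol or less; of 99 pairs with a lower member in electronic energy, that member is still the lower in free energy in 82, the other one in none, and the call is too close in 17; this pair was itself counted. In the case of one more pair from this class, estimate the difference in free energy by the one in electronic energy; eight times out of ten the two lie within 0.8 kcal/mol; in 82 of the 99 ranked pairs the lower member stays the same; for a single reaction energy the median shift is 19.3 kcal/mol, two times the difference's 0.4 kcal/mol or more; agreement between the two settings is counted; the accuracy of the harmonic treatment is a separate matter. This pair's own difference changes by 0.3 kcal/mol between the two settings, within the rule's 0.8 kcal/mol; the ranking that can be given in electronic energy, with the phenyl member lower, is too close to call in free energy.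

How often such an estimate holds was counted on some computed cases of the class; for further cases it may hold less often.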